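In `CC1(C(F)(F)F)CC[C:1](=[O+:4][O-:5])CC1>>CC1(C(F)(F)F)CC[C:1]2(CC1)[O:4][O:5]2` the bond to be made is C1-O5, and C1-O4 drops to a single bond. Nothing in the drawing breaks outright. On the left O4 carries a positive formal charge and O5 a negative one; on the right neither carries a charge. The six-membered ring bears a methyl and a trifluoromethyl group on one carbon, and the product gains a three-membered ring of one carbon and two oxygens. The step drawn here, read from left to right, is a closure of a carbonyl oxide to a dioxirane.

What height belongs to this step, and which of the numbers that one saddle point can carry is meant by "the barrier"? The bare electronic energy comes first. For this count, unless something else is named, an energy here is an electronic energy at ωB97M-V/def2-TZVP on geometries from B3LYP-D3(BJ)/def2-SVP in the gas phase and a barrier is counted from the reactant at its lowest located minimum. The step has a barrier of 19.9 kcal/mol in electronic energy above the reactant at its lowest located minimum at ωB97M-V/def2-TZVP//B3LYP-D3(BJ)/def2-SVP in the gas phase.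

Does the vibration of the molecule move that figure? Zero-point energy is the vibrational energy that a molecule holds even in its lowest state. With this term in, the step shows a barrier of 19.3 kcal/mol in electronic energy with zero-point energy above the reactant at its lowest located minimum at ωB97M-V/def2-TZVP//B3LYP-D3(BJ)/def2-SVP in the gas phase. At B3LYP-D3(BJ)/def2-SVP in the gas phase, electronic energy with zero-point energy in place of electronic energy moves the barrier, counted from the reactant at its lowest located minimum, by 0.6 kcal/mol: the two values count as about the same.

What comes of the thermal terms? The next kind of energy brings a barrier of 19.0 kcal/mol in enthalpy above the reactant at its lowest located minimum at ωB97M-V/def2-TZVP//B3LYP-D3(BJ)/def2-SVP in the gas phase. At B3LYP-D3(BJ)/def2-SVP in the gas phase, enthalpy in place of electronic energy moves the barrier, counted from the reactant at its lowest located minimum, by 0.9 kcal/mol: the two values count as about the same.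

Where does free energy place the saddle point? Here the step has a barrier of 19.8 kcal/mol in free energy (harmonic, 1 atm) above the reactant at its lowest located minimum at ωB97M-V/def2-TZVP//B3LYP-D3(BJ)/def2-SVP in the gas phase. At B3LYP-D3(BJ)/def2-SVP in the gas phase, free energy (harmonic, 1 atm) in place of electronic energy moves the barrier, counted from the reactant at its lowest located minimum, by 0.1 kcal/mol: the two values count as about the same.

How much hangs on the treatment of the low modes? A separate treatment of them gives a barrier of 19.7 kcal/mol in free energy (low modes after Grimme, 1 atm) above the reactant at its lowest located minimum at ωB97M-V/def2-TZVP//B3LYP-D3(BJ)/def2-SVP in the gas phase.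

Does the standard state count for anything? The other standard state brings a barrier of 19.8 kcal/mol in free energy (harmonic, 1 M) above the reactant at its lowest located minimum at ωB97M-V/def2-TZVP//B3LYP-D3(BJ)/def2-SVP in the gas phase. Its companion with the low modes treated apart is a barrier of 19.7 kcal/mol in free energy (low modes after Grimme, 1 M) above the reactant at its lowest located minimum at ωB97M-V/def2-TZVP//B3LYP-D3(BJ)/def2-SVP in the gas phase.

From where does the count begin? The drawing shows one molecule on each side, so there are no two partners to hold apart. The path has a starting point of its own, and from there the step shows a barrier of 19.9 kcal/mol in electronic energy above the minimum at the reactant end of the path at ωB97M-V/def2-TZVP//B3LYP-D3(BJ)/def2-SVP in the gas phase.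

Where does the step lead in energy? The geometry level gives a -21.1 kcal/mol reaction energy in electronic energy between the minima at the two ends of the path at B3LYP-D3(BJ)/def2-SVP in the gas phase. The step ends with a -25.7 kcal/mol reaction energy in electronic energy between the minima at the two ends of the path at ωB97M-V/def2-TZVP//B3LYP-D3(BJ)/def2-SVP in the gas phase.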